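When an azide meets a cyano group, which side hands over electrons as the new ring closes?

Start with the reaction as drawn: `COC[N:2]=[N+:5]=[N-:4].FC(F)(F)Oc1ccc([C:6]#[N:9])cc1>>COC[n:2]1[n:5][n:4][n:9][c:6]1-c1ccc(OC(F)(F)F)cc1`. As drawn, from left to right, this step is a 1,3-dipolar cycloaddition of an organic azide to a cyano group. Partner A is `COC[N:2]=[N+:5]=[N-:4]`, which bears N2, N4 and N5, and partner B is `[N:9]#[C:6]c1ccc(OC(F)(F)F)cc1`, which bears C6 and N9.

Reading the drawing, N2 carries the methoxymethyl group, N5 stands in the middle of the azide chain, and N4 is its free end. On the other side, C6 is attached to a benzene ring, with a trifluoromethoxy group para to it, and N9 is the free end of the cyano group. Two new bonds have to form, N2-C6 and N4-N9. Those two links turn N2, N5, N4, N9 and C6 into a five-membered ring, with four nitrogens and one carbon. The methoxymethyl group stays on N2, and the benzene ring stays on C6.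

That leaves plain questions. How long are the new bonds at the top of the pass? How far has each one come? What has happened to the old bonds by then? Who gives electrons, and what does it cost to bend each molecule into shape?

The saddle point has the five reacting atoms arranged in a ring and carries a single imaginary frequency of 461i cm-1. The optimised structure has lengths of 1.93 Å for N2-C6 and 2.10 Å for N4-N9 at the transition state. In the product, the same pair shows N2-C6 measuring 1.36 Å at the product end of the path and N4-N9 measuring 1.35 Å.

How far along is that? Charges are IAO charges and bond orders are Wiberg bond orders in the IAO basis, at B3LYP-D3(BJ)/def2-SVP. N2-C6 stands at 34% of its change in bond order at the transition state, and N4-N9 stands at 28% of its change in bond order. Across the pair, the two forming bonds have made 31% of their change in bond order on average. The old cyano link stands at a bond order of 2.42 for C6-N9, and the azide chain has a bond order of 1.35 for N2-N5 and a bond order of 2.17 for N5-N4. The transition state is early, and the path runs in one stage.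

Now back to the opening question. In the computed structure, partner A has given up 0.09 e of charge at the transition state, and partner B has taken up 0.09 e of charge at the transition state. On the orbital side, the gap from the HOMO of partner A to the LUMO of partner B at B3LYP-D3(BJ)/def2-SVP, 5.5 eV, is smaller than the gap from the HOMO of partner B to the LUMO of partner A at B3LYP-D3(BJ)/def2-SVP, 6.6 eV.

Next comes the cost. What follows is electronic energy at ωB97M-V/def2-TZVP on geometries from B3LYP-D3(BJ)/def2-SVP in the gas phase, with each barrier counted from the complex of the two partners, wherever nothing else is named. How high is the pass? The calculation gives a barrier that comes to 28.8 kcal/mol above the complex of the two partners, in electronic energy at ωB97M-V/def2-TZVP//B3LYP-D3(BJ)/def2-SVP in the gas phase.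

What goes into that climb, molecule by molecule? For the bending, the electronic distortion energy of partner B at B3LYP-D3(BJ)/def2-SVP in the gas phase, 11.9 kcal/mol, is smaller than that of partner A, 24.1 kcal/mol. Counted from the separated molecules, the 24.1 kcal/mol of electronic energy to distort partner A, the 11.9 kcal/mol of electronic energy to distort partner B and the electronic interaction energy of -16.5 kcal/mol between them add up to the barrier of 19.5 kcal/mol in electronic energy above the separated molecules at B3LYP-D3(BJ)/def2-SVP in the gas phase.

Where does the step end? The calculation puts the finish at a reaction energy that comes to -26.2 kcal/mol between the minima at the two ends of the path, in electronic energy at ωB97M-V/def2-TZVP//B3LYP-D3(BJ)/def2-SVP in the gas phase.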